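Which bonds have to be broken and made in `CC(=O)O[C:4]1=[C:8](Cl)[C:9](=[O:7])[C:10](=[O:3])[O:1]1>>CC(=O)O[C:4]([C:8](Cl)=[C:9]=[O:7])=[O:1].[C-:10]#[O+:3]`, and how high is the barrier of this step?

As drawn, from left to right, this step is a loss of carbon monoxide from a furan-2,3-dione to an alpha-oxoketene.

Two bonds have to be broken, O1-C10 and C10-C9, and both end at C10. No atom pair that is unbonded in the reactant becomes bonded in the products. The pairs that stay bonded carry the rest of the change: O1-C4 rises to a double bond, C9-C8 rises to a double bond, C10-O3 rises to a triple bond, and C8-C4 drops to a single bond. C9-O7 is drawn as a double bond on both sides of the arrow.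

The reactant is a five-membered ring built from C4, C8, C9, C10 and O1. Its one carbon-carbon double bond joins C4 and C8. C4 bears the acetoxy group through that group's ester oxygen and is also bonded to the ring oxygen O1, and C8 bears a chlorine atom. C9 and C10 are adjacent carbonyl carbons: C9 carries O7 and is bonded to C8, while C10 carries O3 and is bonded to O1. Neither C4 nor C8 bears hydrogen. The chlorine atom and the acetoxy group keep their bonds to C8 and C4 in the products.

The organic product is an open chain: C8, C9 and O7 now make up a ketene unit, and C4 is a carbonyl carbon bearing O1, so the acetoxy oxygen links two carbonyl carbons. The other product is carbon monoxide, made of C10 and O3 alone and drawn with a formal negative charge on C10 and a formal positive charge on O3.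

On geometries from B3LYP-D3(BJ)/def2-SVP throughout: electronic energies in the gas phase, with barriers from the reactant at its lowest located minimum.

At B3LYP/def2-SVP this step's barrier is 22.4 kcal/mol, at B3LYP-D3(BJ)/def2-SVP 22.8 kcal/mol: a move by +0.4 kcal/mol.

Among the 219 steps of its class computed alike the median move is -0.5 kcal/mol; between -1.0 kcal/mol and -0.2 kcal/mol lie eight of ten: this step lies over the upper end of that span.

Between B3LYP/def2-SVP and B3LYP-D3(BJ)/def2-SVP the class's median move is small, -0.5 kcal/mol: on a next step of this class computed alike it is the allowance that counts: 0.5 kcal/mol around the barrier at B3LYP/def2-SVP with the median added, as in eight of ten or more of these steps.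

Tried on this step: 21.9 kcal/mol expected, 22.8 kcal/mol found at B3LYP-D3(BJ)/def2-SVP: off by 0.9 kcal/mol, outside the allowance.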